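Notes to self on an ethyl shift between two nitrogens. What the forecaster could see: the two drawn structures, the list of bonds that change, the level and the medium. What it could not see: any number from the calculation.

The step is `C[CH2:7][N@@H+:9](N)/[C:2]([O-])=[N:5]/O>>C[CH2:7][N:5](O)[C:2](=O)[NH:9]N`. In the reactant `C[CH2:7][N@@H+:9](N)/[C:2]([O-])=[N:5]/O` the ethyl carbon C7 sits on N9, which also carries a hydrogen, an amino group and a formal positive charge. N9 is bonded to C2, C2 bears a formally negative oxygen, and C2 is double-bonded to N5, which carries a hydroxyl group. In the product `C[CH2:7][N:5](O)[C:2](=O)[NH:9]N` the ethyl group sits on N5, N5-C2 has become a single bond, the oxygen on C2 is drawn as a carbonyl, and no formal charges are left. Between the two pictures C7-N9 breaks and C7-N5 forms. The reacting atoms C7, N9, C2 and N5 make a ring of four atoms at the transition state.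

Now the forecast. The forecaster reasoned that the two nitrogens are only one carbon apart, so that C7 would have to bridge a four-membered arrangement with badly bent partial bonds. It reasoned that a shift of this kind should be costly even with a helpful energy balance. The forecaster thought that removing the charge separation would put the product below the reactant, and that this should pull the barrier somewhat under that of an energy-neutral version. The forecaster argued that N9 would be a good leaving group, and it thought that the anionic oxygen would help by pushing electron density through C2. For the geometry, the forecaster pictured C7 as a primary carbon with partial bonds to both nitrogens. Both partial bonds were expected to be long and close to equal, with the breaking one expected slightly shorter than the forming one because the product was thought to be the more stable side. The transition state was expected to be central.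

Next, the geometry at the saddle point. The calculation gives lengths of 2.24 Å for C7-N9 and 2.31 Å for C7-N5 at the transition state. For how much bonding remains I need a definition: by bond order is meant the Wiberg bond order in the IAO basis, by charge the IAO charge, at B3LYP-D3(BJ)/def2-SVP on the data set's geometries. With that, the calculation gives a bond order of 0.33 for C7-N9 at the transition state and a bond order of 0.29 for C7-N5. On how far each has changed: C7-N9 has made 66% of its change in bond order, and C7-N5 has made 29% of its change in bond order. On the pair: on average the two forming and breaking bonds stand at 48% of their change in bond order. The two bonds to C2 in the four-atom ring show a bond order of 0.89 for N9-C2 and a bond order of 1.41 for N5-C2.

Then the energies, and the convention for them: the level is B3LYP-D3/TZVP in the gas phase and the energies are given in electronic energy, unless something else is named; a barrier is counted from the reactant as the data set optimised it on its own. The RGD1 data set reports no path followed from this saddle point at a DFT level; it assigned the saddle point to this reaction with a trained classifier; the energies, at B3LYP-D3/TZVP, are the set's own, and the bond orders and charges are ours, at B3LYP-D3(BJ)/def2-SVP on the set's geometries. The data set lists this step in the opposite direction: the side told here as the reactant is the one that it lists as the product, and the barrier told here is counted from the data set's own energies of the saddle point and of that side.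

For the climb the calculation gives a 52.1 kcal/mol barrier in electronic energy at B3LYP-D3/TZVP in the gas phase (above the reactant as the data set optimised it on its own). For the balance between the two sides it gives a reaction energy of -27.6 kcal/mol in electronic energy at B3LYP-D3/TZVP in the gas phase (between the molecules of the two sides, each as the data set optimised it on its own). For the way back it gives a reverse barrier of 79.7 kcal/mol in electronic energy at B3LYP-D3/TZVP in the gas phase (above the product as the data set optimised it on its own).

Item by item, for my own calibration. On the breaking bond: the blind forecast of 2.05 Å for C7-N9 at the transition state is 0.19 Å shorter than the calculated value. On the forming bond: the forecast of 2.15 Å for C7-N5 is 0.16 Å shorter than the calculated value. On the character of the transition state: the blind forecast that the transition state would be central holds: the transition state is central. On the barrier: the blind forecast of 36.0 kcal/mol for the barrier in electronic energy at B3LYP-D3/TZVP in the gas phase (above the reactant as the data set optimised it on its own) lies 16.1 kcal/mol under the calculated value.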